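`Fc1ccccc1[C:6]#[N+:1][S-:8].Cl[C:2]#[CH:4]`

The bonds that have to be made are C6-C4 and S8-C2, in the reaction `Fc1ccccc1[C:6]#[N+:1][S-:8].Cl[C:2]#[CH:4]>>Fc1ccccc1-[c:6]1[n:1][s:8][c:2](Cl)[cH:4]1`. As drawn, from left to right, this step is a 1,3-dipolar cycloaddition of a nitrile sulfide to an alkyne.

The left side holds two partners. In the nitrile sulfide `Fc1ccccc1[C:6]#[N+:1][S-:8]` a chain of three atoms runs from C6 through N1 to S8. C6 carries a fluorophenyl group, with the fluorine on the ring carbon next to the one joined to C6. C6 is drawn with a triple bond to N1, which bears a formal positive charge, while S8 at the end of the chain bears a formal negative charge. The alkyne `[CH:4]#[C:2]Cl` has two carbons, C2 and C4, joined by a triple bond; C2 carries the chlorine and C4 the hydrogen. No bond is drawn as breaking. C6 binds C4 and S8 binds C2, so a ring closes. The drawn product `Fc1ccccc1-[c:6]1[cH:4][c:2](Cl)[s:8][n:1]1` holds a five-membered ring, with three ring atoms from the nitrile sulfide and two from the alkyne. The chlorine-bearing carbon C2 stands next to S8 there, and the hydrogen-bearing carbon C4 next to C6. In that ring, C6-N1 and C4-C2 are ring bonds, where the left side draws them triple.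

A drawing gives connectivity alone; the energies and the positions along the path come from the calculation. Throughout, the level is B3LYP-D3(BJ)/def2-SVP in the gas phase and the energies are given in electronic energy, unless something else is named; a barrier is counted from the complex of the two partners. The charges are IAO charges and the bond orders are of Wiberg's kind, in the IAO basis. Along the path the bonds change in one stage.

The atoms to watch along the path are C6 and C4 on one side, S8 and C2 on the other. In the calculation, 2% into the stretch of the path in which the bonds change, the electronic energy at B3LYP-D3(BJ)/def2-SVP in the gas phase stands at 10.1 kcal/mol above the complex of the two partners; C6-C4 is 2.59 Å long (bond order 0.07), S8-C2 is 2.95 Å long (0.07).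

Where does the transition state lie? The transition state comes at 22% of the stretch of the path in which the bonds change.

How high is the barrier? The climb comes out as a barrier of 13.6 kcal/mol in electronic energy above the complex of the two partners at B3LYP-D3(BJ)/def2-SVP in the gas phase. Beside it stands a barrier of 16.5 kcal/mol in electronic energy above the complex of the two partners at ωB97M-V/def2-TZVP//B3LYP-D3(BJ)/def2-SVP in the gas phase.

How far have the two forming bonds come at the transition state? The two forming bonds have made 18% of their change in bond order at the transition state, on average: by that measure (under 40% early, over 60% late) it is early; where it lies on the way, in per cent of the stretch, is another measure.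

The next place to look is again the pair C6-C4 and S8-C2. On the computed path, 77% into the stretch of the path in which the bonds change, the electronic energy at B3LYP-D3(BJ)/def2-SVP in the gas phase stands at 40.9 kcal/mol below the complex of the two partners; C6-C4 is 1.62 Å long (bond order 1.03), S8-C2 is 2.17 Å long (0.88).

The point at 77% of that stretch is not the path's end: its energy stands 39.1 kcal/mol above the minimum at the product end of the path. The calculation finds a -80.0 kcal/mol reaction energy in electronic energy between the minima at the two ends of the path at B3LYP-D3(BJ)/def2-SVP in the gas phase. With the geometries unchanged, a better level, ωB97M-V/def2-TZVP, gives this step a reaction energy of -88.0 kcal/mol.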